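`C1CC1/[N:2]=[CH:6]/[CH:7]=[N+:8]=[N-:5]`

Reading the drawing: a cyclopropyl group sits on N2, and C6 and C7 each carry one hydrogen. The reaction as drawn: `C1CC1/[N:2]=[CH:6]/[CH:7]=[N+:8]=[N-:5]>>C1CC1[n:2]1[n:5][n:8][cH:7][cH:6]1`. The step drawn here, read from left to right, is a ring closure of an alpha-diazoimine to a 1,2,3-triazole. The reactant is an open chain: N2 is double-bonded to C6, C6 is singly bonded to C7, and C7 is the diazo carbon, double-bonded to N8, which bears the formal plus charge; terminal N5 bears the formal minus charge. The chain ends, N2 and N5, are the atoms that join. N2-N5 forms and closes a five-membered ring of N2, N5, N8, C7 and C6. N2-C6 and C7-N8 drop to single bonds, and C6-C7 gains double-bond character. In the neutral triazole, N2 bears the cyclopropyl group, C6 and N5, and N5 now bears N2 and N8. Barriers from the reactant at its lowest located minimum, in electronic energy, in the gas phase, on geometries optimised at B3LYP-D3(BJ)/def2-SVP. This step's barrier is 12.8 kcal/mol at M06-2X/def2-TZVP and 10.2 kcal/mol at ωB97M-V/def2-TZVP: it moves by -2.6 kcal/mol. Of its class 80 steps are computed alike: for them that move has a median of -2.4 kcal/mol, and eight of ten lie between -3.0 kcal/mol and -1.9 kcal/mol: this step lies inside that span. For a next step of this class computed alike, add the class's median to its barrier at M06-2X/def2-TZVP and allow 0.6 kcal/mol either way for the barrier at ωB97M-V/def2-TZVP: the sum lay that near in eight of ten or more of the steps counted. Left as it stands, this step's 12.8 kcal/mol at M06-2X/def2-TZVP lies 2.6 kcal/mol from its barrier at ωB97M-V/def2-TZVP; the sum with the median, 10.4 kcal/mol, is 0.2 kcal/mol off, within the allowance. This step is one of the 80 steps counted.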